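`CO[C:1](=O)[C@@:9]1(C)[CH:6]=[CH:2][C:3](C#N)=[CH:7]1`

Read as drawn, the reactant carries two groups on one ring carbon: C9 bears a methyl group and the ester group, whose carbonyl carbon is C1. The ring of the reactant has five carbon atoms. The ring neighbours of C9 are C6 and C7. C6 is doubly bonded to C2, C7 is doubly bonded to C3, and C3 bears the cyano group. The step is drawn as `CO[C:1](=O)[C@@:9]1(C)[CH:6]=[CH:2][C:3](C#N)=[CH:7]1>>CO[C:1](=O)[C@@H:6]1[C:9](C)=[CH:7][C:3](C#N)=[CH:2]1`. C1-C9 breaks and C1-C6 forms in the same step. C9-C7 and C2-C3 each rise to a double bond, while C6-C2 and C3-C7 each drop to a single bond. C6 thus becomes the saturated ring carbon, with a hydrogen and the ester group, and C9 keeps its methyl group.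

The step drawn here, read from left to right, is a [1,5]-sigmatropic shift of an acyl group around a cyclopentadiene ring.

The forecaster reasoned that the ester group should migrate readily. It argued that the carbonyl pi system could interact with the ring termini at the saddle point. The forecaster argued that the cyano group on C3 should not hinder the shift much. It expected stretching of C1-C9 to lower the barrier somewhat by easing the quaternary centre. The forecaster reasoned that the ester group would stay on a saturated carbon at both ends and that its conjugation would not change. It expected the methyl group to stabilise the new double bond. It also expected the hydrogen on the new saturated centre to favour the product. The forecaster concluded that the step should be downhill.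

Unless the sentence names something else, read every energy as electronic energy at ωB97M-V/def2-TZVP on geometries from B3LYP-D3(BJ)/def2-SVP in the gas phase and every barrier as measured from the reactant at its lowest located minimum. The calculation finds a barrier of 30.4 kcal/mol in electronic energy above the reactant at its lowest located minimum at ωB97M-V/def2-TZVP//B3LYP-D3(BJ)/def2-SVP in the gas phase. As to the height of the climb, the blind forecast of 27.0 kcal/mol for the barrier in electronic energy above the reactant at its lowest located minimum at ωB97M-V/def2-TZVP//B3LYP-D3(BJ)/def2-SVP in the gas phase proved 3.4 kcal/mol too low.

Vibration enters next, with a barrier of 29.1 kcal/mol in electronic energy with zero-point energy above the reactant at its lowest located minimum at ωB97M-V/def2-TZVP//B3LYP-D3(BJ)/def2-SVP in the gas phase. Thermal corrections then yield a barrier of 28.9 kcal/mol in enthalpy above the reactant at its lowest located minimum at ωB97M-V/def2-TZVP//B3LYP-D3(BJ)/def2-SVP in the gas phase.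

The free energy of activation is the difference in free energy between the saddle point and the starting minimum, the quantity that governs the rate of a step. The harmonic treatment gives a barrier of 30.0 kcal/mol in free energy (harmonic, 1 atm) above the reactant at its lowest located minimum at ωB97M-V/def2-TZVP//B3LYP-D3(BJ)/def2-SVP in the gas phase. A change of standard state comes with a barrier of 30.0 kcal/mol in free energy (harmonic, 1 M) above the reactant at its lowest located minimum at ωB97M-V/def2-TZVP//B3LYP-D3(BJ)/def2-SVP in the gas phase. A separate handling of the vibrations yields a barrier of 29.4 kcal/mol in free energy (low modes after Grimme, 1 atm) above the reactant at its lowest located minimum at ωB97M-V/def2-TZVP//B3LYP-D3(BJ)/def2-SVP in the gas phase. Its counterpart for the other standard state is a barrier of 29.4 kcal/mol in free energy (low modes after Grimme, 1 M) above the reactant at its lowest located minimum at ωB97M-V/def2-TZVP//B3LYP-D3(BJ)/def2-SVP in the gas phase.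

The count can also start from a second zero, with a barrier of 30.3 kcal/mol in electronic energy above the minimum at the reactant end of the path at ωB97M-V/def2-TZVP//B3LYP-D3(BJ)/def2-SVP in the gas phase.

The path closes with a -2.5 kcal/mol reaction energy in electronic energy between the minima at the two ends of the path at ωB97M-V/def2-TZVP//B3LYP-D3(BJ)/def2-SVP in the gas phase. The geometry method shows a -3.6 kcal/mol reaction energy in electronic energy between the minima at the two ends of the path at B3LYP-D3(BJ)/def2-SVP in the gas phase. The step also carries a -3.2 kcal/mol reaction energy in electronic energy between the reactant and the product, each at its lowest located minimum at ωB97M-V/def2-TZVP//B3LYP-D3(BJ)/def2-SVP in the gas phase. The blind forecast of -4.0 kcal/mol for the reaction energy in electronic energy between the reactant and the product, each at its lowest located minimum at ωB97M-V/def2-TZVP//B3LYP-D3(BJ)/def2-SVP in the gas phase proved 0.8 kcal/mol too low, which counts as a hit.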